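The bonds to be made and the multiple bonds to be reduced can all be read from the reaction as drawn: `[CH2:8]=[N+:2]=[N-:5].CN(c1ccccc1)[C:6]#[N:1]>>CN(c1ccccc1)[C:6]1=[N:1][N:5]=[N:2][CH2:8]1`. As drawn, from left to right, this step is a 1,3-dipolar cycloaddition of a diazo compound to a nitrile. Two bonds have to be made, C8-C6 and N5-N1, each joining one molecule to the other. Every atom on the left reappears on the right. The diazo compound `[CH2:8]=[N+:2]=[N-:5]` is diazomethane. Its three heavy atoms form a chain joined by two double bonds: C8, a methylene end carrying two hydrogens, then N2, with a formal plus charge, then N5, the terminal nitrogen, with a formal minus charge and no other substituent. The nitrile `CN([C:6]#[N:1])c1ccccc1` carries its cyano group on a nitrogen atom. That amine nitrogen also bears a methyl group and a phenyl ring, and it is uncharged as drawn. C6 is the cyano carbon, bound to the amine nitrogen and triply bound to N1, the terminal nitrogen, which bears nothing further. The two ends of the diazo chain, C8 and N5, pair with the two atoms of the cyano group: C8 with C6, and N5 with N1. C8-N2 drops to a single bond. C6-N1 drops to a double bond. N2 and N5 are drawn with a double bond on both sides of the arrow. What is new in `CN([C:6]1=[N:1][N:5]=[N:2][CH2:8]1)c1ccccc1` is a five-membered ring of two carbons and three nitrogens, with the formal charges gone: C8 is now a ring methylene between C6 and N2, C6 bears the amine nitrogen with its methyl and phenyl groups, and N1 and N5 are bound to each other.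

Counted from the separated molecules: electronic energies, gas phase, geometries from B3LYP-D3(BJ)/def2-SVP throughout. This step's barrier is 24.9 kcal/mol at M06-2X/def2-TZVP and 22.7 kcal/mol at ωB97M-V/def2-TZVP: it moves by -2.2 kcal/mol. Among the 47 steps of its class computed alike the median move is -1.8 kcal/mol; between -2.9 kcal/mol and -1.0 kcal/mol lie eight of ten: this step lies inside that span. A next step of this class computed alike: its barrier at M06-2X/def2-TZVP plus the class's median, give or take 1.1 kcal/mol, is what to expect at ωB97M-V/def2-TZVP: it held in eight of ten or more of these steps. On this step itself 24.9 kcal/mol with the median added gives 23.1 kcal/mol, 0.4 kcal/mol from the 22.7 kcal/mol at ωB97M-V/def2-TZVP: within that allowance; without the median added the miss is 2.2 kcal/mol; this step is itself among the 47 steps counted.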